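Two bonds have to be made in `C[N+:6](=[CH2:3])[N-:2]C(=O)C(F)(F)F.Fc1cccc([C:8]#[CH:9])c1>>C[N:6]1[CH2:3][C:8](c2cccc(F)c2)=[CH:9][N:2]1C(=O)C(F)(F)F`: C3-C8 forms and N2-C9 forms. C3 is the methylene end of the left-hand molecule. N2 carries the formal negative charge and the trifluoroacetyl group, and its neighbour N6 carries the methyl group and the formal positive charge. In the alkyne, C8 bears the fluorinated phenyl ring and C9 bears hydrogen. C3-N6 drops to a single bond. C8-C9 is drawn as a triple bond on the left and as a double bond on the right. The drawn product carries a ring of five atoms.

As drawn, from left to right, this step is a 1,3-dipolar cycloaddition of an azomethine imine to an alkyne.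

How high is the barrier of this step? One saddle point can be quoted as several barriers, each correct for what it states. From which point is the climb counted, and how far apart do the possible zeros lie? How far does the figure move when the structures stay as they are and the method of calculation changes?

The level is ωB97M-V/def2-TZVP//B3LYP-D3(BJ)/def2-SVP in the gas phase, the energies are given in electronic energy and a barrier is counted from the separated molecules, unless something else is named. One count starts from the two molecules apart. The calculation finds a barrier that comes to 11.1 kcal/mol above the separated molecules, in electronic energy at ωB97M-V/def2-TZVP//B3LYP-D3(BJ)/def2-SVP in the gas phase.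

That zero is one of two. For the same saddle point, a second count yields a barrier that comes to 18.4 kcal/mol above the complex of the two partners, in electronic energy at ωB97M-V/def2-TZVP//B3LYP-D3(BJ)/def2-SVP in the gas phase. How far apart do the two zeros lie? Counted from the complex of the two partners the barrier in electronic energy at B3LYP-D3(BJ)/def2-SVP in the gas phase is 9.5 kcal/mol higher than counted from the separated molecules. Keep basis-set superposition in mind: with a double-zeta basis, partners that sit close use each other's basis functions, so the complex and the saddle point both come out a few kcal/mol too low relative to the separated molecules.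

The next question concerns the method of calculation, applied to one fixed set of structures. With the saddle point and the minima on both sides kept as optimised at B3LYP-D3(BJ)/def2-SVP, the barrier in electronic energy above the separated molecules in the gas phase comes to 7.1 kcal/mol at B3LYP-D3(BJ)/def2-SVP, 14.8 kcal/mol at B3LYP/6-31G(d), 8.7 kcal/mol at M06-2X/6-31G(d), 11.8 kcal/mol at ωB97X-D/6-311+G(d,p) and 11.1 kcal/mol at ωB97M-V/def2-TZVP. Each of these entries can also be read as a shift. Taking them in turn, with B3LYP-D3(BJ)/def2-SVP as the reference, B3LYP/6-31G(d)//B3LYP-D3(BJ)/def2-SVP gives a barrier, counted from the separated molecules, that is 7.7 kcal/mol higher, in electronic energy in the gas phase. Likewise, with B3LYP-D3(BJ)/def2-SVP as the reference, M06-2X/6-31G(d)//B3LYP-D3(BJ)/def2-SVP gives a barrier, counted from the separated molecules, that is 1.6 kcal/mol higher, in electronic energy in the gas phase. Finally, with B3LYP-D3(BJ)/def2-SVP as the reference, ωB97X-D/6-311+G(d,p)//B3LYP-D3(BJ)/def2-SVP gives a barrier, counted from the separated molecules, that is 4.7 kcal/mol higher, in electronic energy in the gas phase.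

Where does the step lead? The path shows a reaction energy that comes to -52.5 kcal/mol between the minima at the two ends of the path, in electronic energy at B3LYP-D3(BJ)/def2-SVP in the gas phase. The calculation gives a reaction energy that comes to -51.5 kcal/mol between the minima at the two ends of the path, in electronic energy at ωB97M-V/def2-TZVP//B3LYP-D3(BJ)/def2-SVP in the gas phase.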